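How high is the barrier when the saturated ether ring of this molecule starts to move? Here is the drawing: `s1c(-c2c(cc(cc2)C)C)cc2c1c(n([C@@H]1CN(CC1)C(=O)N(C)[C@@H]1C[N:4](CC1)[CH:1]1[CH2:5][CH2:7][O:3][CH2:6][CH2:2]1)cn2)=O`. What happens here is a tetrahydropyran ring moving out of its chair. Note to self: read the ring first, and the atoms to follow are C5-C7-O3-C6-C2-C1, with O3 straight across the ring from C1 and the pyrrolidine nitrogen N4 attached at C1. In the chair, N4 on C1 is axial. Both energies and geometries rest on OrbMol v2 (a neural network potential). Everything else hangs off that pyrrolidine: a urea carrying a methyl group leads to another pyrrolidine, which holds a thiophene fused to a pyrimidinone, and the thiophene carries a dimethylphenyl group.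

The forecaster started from the bare ether ring, where the twist-boat sits well above the chair and torsional strain rules the crest between them, eased only in part by the short carbon-oxygen bonds and the absence of hydrogens on O3. This starting chair looked raised, with the amine's ring carbons pressing against the axial hydrogens on C7 and C6. Leaving the chair promised some relief, as the substituent could swing outward to a pseudo-equatorial spot in the twist-boat. Measured from that raised start, the forecaster placed both the barrier and the endpoint below the parent values, with the endpoint dropping further. At the crest, C1 was perhaps partly flattened and the amine still pressed on its neighbours, and only part of the relief was thought to survive there. The thienopyrimidinone, urea and dimethylphenyl groups were treated as spectators, with gas-phase folding as a minor correction at most.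

Now for what the calculation found. Barriers start from the first minimum, as gas-phase electronic energy. The path crosses a saddle point 10.1 kcal/mol above the start. The barrier comes from a single starting conformer. For the barrier the forecast stood at 9.5 kcal/mol, 0.6 kcal/mol too low. The two minima are a chair and a twist-boat. The ring's puckering amplitude goes from 0.58 Å in the chair to 0.61 Å at the top of the barrier and to 0.76 Å in the twist-boat. Counted from the start, the final form is 6.7 kcal/mol higher. On the end minus the start the forecaster named 4.2 kcal/mol, which is 2.5 kcal/mol too low. The potential imitates ωB97M-V/def2-TZVPD. The twist-boat sits behind a return barrier of 3.4 kcal/mol. A chair with an axial group need not be the lower of the ring's two chairs. This is the first leg of a ring inversion; the way on to the other chair was not computed.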